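`C[C:5]1=[CH:3]C[CH:6]=[CH:8]1.c1coc([CH:2]=[O:4])n1>>C[C:5]1=[CH:8][C@@H:6]2C[C@H:3]1[O:4][C@H:2]2c1ncco1`

`C[C:5]1=[CH:3]C[CH:6]=[CH:8]1.FC(F)[CH:2]=[O:4]>>C[C:5]1=[CH:8][C@@H:6]2C[C@H:3]1[O:4][C@H:2]2C(F)F`

Taken from left to right as drawn, each of the two reactions is a hetero-Diels-Alder reaction of a diene with a heterodienophile.

One group is swapped between the two: an oxazol-2-yl ring in the oxazol-2-yl member, a difluoromethyl group in the difluoromethyl member. On the left-hand side of each reaction stand two molecules: the same methylcyclopentadiene, with its double bonds C5-C3 and C6-C8, and an aldehyde whose carbon C2 is double-bonded to O4. On the right-hand side stands one molecule. It has two bonds that the left-hand side lacks, C6-C2 and C3-O4, the same two in both members. No atom parts from another: C5-C3, C6-C8 and C2-O4 each drops to a single bond, and C8-C5 rises to a double bond. The new bonds close a six-membered ring of C2, O4, C3, C5, C8 and C6, and the methylene carbon bridges C3 and C6 across it. The swapped group stands on C2 on both sides, directly on an atom whose bonds change. On the left, C2 is the aldehyde carbon; on the right, it is a ring carbon bonded to O4 and C6.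

What is compared throughout is the electronic reaction energy in the gas phase; one definition serves both members: right-hand side less left-hand side, taken between the separate, relaxed molecules of the two sides; reactants and products keep the structures optimised at B3LYP-D3(BJ)/def2-SVP, at whichever level their energy is computed; two reaction energies within 1.0 kcal/mol of each other are too close to call; otherwise the more negative one is named as the lower.

Taken at B3LYP-D3(BJ)/def2-SVP, the reaction energy is -10.5 kcal/mol in the oxazol-2-yl member's case and -18.5 kcal/mol in the difluoromethyl member's; the difluoromethyl member's reaction energy is the lower of the two, by 8.0 kcal/mol.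

The oxazol-2-yl member's reaction energy at ωB97M-V/def2-TZVP amounts to -13.9 kcal/mol, the difluoromethyl member's to -19.3 kcal/mol; the two differ by 5.4 kcal/mol, with the difluoromethyl member the lower.

The difference, the difluoromethyl member's reaction energy less the oxazol-2-yl member's, is itself a reaction energy: that of a formal exchange, the difluoromethyl member's reaction run forwards and the oxazol-2-yl member's run backwards.

Putting ωB97M-V/def2-TZVP in place of B3LYP-D3(BJ)/def2-SVP shifts the oxazol-2-yl member's reaction energy by -3.4 kcal/mol and the difluoromethyl member's by -0.8 kcal/mol; that takes the difference from -8.0 kcal/mol to -5.4 kcal/mol: a change of 2.6 kcal/mol.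

Within the class (1,499 counted pairs from 1,358 reactions), a pair's difference changes by a median of 0.5 kcal/mol, against 1.3 kcal/mol for a reaction energy alone, both as sizes; in eight pairs out of ten the change is 1.3 kcal/mol or less; a lower member can be named at B3LYP-D3(BJ)/def2-SVP in 1,075 pairs: at ωB97M-V/def2-TZVP the same member is lower in 960, the other in 2, and the call is too close in 113; this pair was itself counted for the class.

For a pair of the class that was not counted, no correction is applied: the difference at B3LYP-D3(BJ)/def2-SVP is taken over at ωB97M-V/def2-TZVP, and eight times out of ten that misses by 1.3 kcal/mol or less; the ranking is kept in 960 of 1,075 ranked pairs; for a single reaction energy the median shift is 1.3 kcal/mol: at least twice a difference's 0.5 kcal/mol; whether either level is right in itself, these counts do not say.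

The rule, applied to this pair, misses by 2.6 kcal/mol, outside the 1.3 kcal/mol allowed; at B3LYP-D3(BJ)/def2-SVP as at ωB97M-V/def2-TZVP, the lower reaction energy belongs to the difluoromethyl member.

How often such an estimate holds was counted on some computed cases of the class; for further cases it may hold less often.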